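`C[CH2:8][OH:5].C1COC(C[CH:6]=[O:9])O1>>C[CH:8]=[O:5].C1COC(C[CH2:6][OH:9])O1`

`C[CH2:8][OH:5].CC(C)OC[CH:6]=[O:9]>>C[CH:8]=[O:5].CC(C)OC[CH2:6][OH:9]`

Taken from left to right as drawn, the one reaction is an uncatalysed transfer of two hydrogens from an alcohol to a carbonyl group and so is the other.

The same alcohol, ethanol, stands on the left-hand side of both the 1,3-dioxolan-2-yl member and the isopropoxy member, and the same acetaldehyde stands on the right-hand side of each. The left-hand side of the 1,3-dioxolan-2-yl member also holds the aldehyde `[O:9]=[CH:6]CC1OCCO1`, and its right-hand side the primary alcohol `[OH:9][CH2:6]CC1OCCO1`. In the isopropoxy member, the aldehyde `CC(C)OC[CH:6]=[O:9]` stands on the left and the primary alcohol `CC(C)OC[CH2:6][OH:9]` on the right. In both members, the right-hand side has two bonds that the left-hand side lacks: H8-C6 and H5-O9. Two bonds of the left-hand side are gone: H8-C8 and O5-H5. C6-O9 drops to a single bond, and C8-O5 rises to a double bond. The one group that is changed is the substituent on the methylene carbon next to C6. In the 1,3-dioxolan-2-yl member it is a five-membered ring with two oxygens, joined through the ring carbon between them; in the isopropoxy member it is an ether oxygen carrying an isopropyl group. C8 and O5 belong to the other molecule. One methylene carbon stands between the group and C6, on the left-hand and right-hand sides alike.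

Neither the kind of energy nor the medium changes: each number is an electronic reaction energy in the gas phase; lower means further towards the negative; at 1.0 kcal/mol or less apart, two reaction energies are too close to call; right-hand side less left-hand side, taken between the separate, relaxed molecules of the two sides: that is either member's reaction energy; the four numbers rest on the structures optimised at B3LYP-D3(BJ)/def2-SVP.

For the reaction energy at B3LYP-D3(BJ)/def2-SVP the calculation returns -4.6 kcal/mol for the 1,3-dioxolan-2-yl member and -5.1 kcal/mol for the isopropoxy member; neither is named as the lower, since 0.5 kcal/mol is too close to call.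

Taken at ωB97M-V/def2-TZVP, the reaction energy is -3.5 kcal/mol in the 1,3-dioxolan-2-yl member's case and -4.9 kcal/mol in the isopropoxy member's; the difference comes to 1.4 kcal/mol, and the lower value belongs to the isopropoxy member.

The isopropoxy member's reaction energy less the 1,3-dioxolan-2-yl member's equals the energy of an exchange on paper, in which the isopropoxy member's reaction runs forwards and the 1,3-dioxolan-2-yl member's backwards.

On going from B3LYP-D3(BJ)/def2-SVP to ωB97M-V/def2-TZVP the reaction energy of the 1,3-dioxolan-2-yl member shifts by +1.1 kcal/mol, the one of the isopropoxy member by +0.2 kcal/mol; the difference reads -0.5 kcal/mol at B3LYP-D3(BJ)/def2-SVP and -1.4 kcal/mol at ωB97M-V/def2-TZVP and so changes by 0.9 kcal/mol.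

For this class the count runs over 249 pairs, which draw on 225 reactions: by size, reaction energies shift by 0.6 kcal/mol in the median and differences change by 0.5 kcal/mol; eight in ten differences change by no more than 1.2 kcal/mol; a lower member can be named at B3LYP-D3(BJ)/def2-SVP in 157 pairs: at ωB97M-V/def2-TZVP the same member is lower in 139, the other in none, and the call is too close in 18; this pair was itself counted.

If a further pair from the class is to be judged, estimate the difference at ωB97M-V/def2-TZVP by the one at B3LYP-D3(BJ)/def2-SVP; eight times out of ten the two lie within 1.2 kcal/mol; the lower member stays the lower in 139 of 157 pairs that can be ranked; single reaction energies are shifted more, but less than twice as much: 0.6 kcal/mol against 0.5 kcal/mol in the median; what is measured is the change of level, not the error of either level.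

In this pair the difference changes by 0.9 kcal/mol, within the rule's 1.2 kcal/mol; the call is too close at B3LYP-D3(BJ)/def2-SVP; at ωB97M-V/def2-TZVP the lower reaction energy belongs to the isopropoxy member.

How often such an estimate holds was counted on some computed cases of the class; for further cases it may hold less often.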